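`C[Si](C)(C)O[C:7]1=[CH:4][CH2:8][O:2][S@@:3](=O)[CH2:9]1>>C[Si](C)(C)O[C:7]([CH:4]=[CH2:8])=[CH2:9].O=[S:3]=[O:2]`

`O=[S@@:3]1[CH2:9][CH:7]=[CH:4][CH2:8][O:2]1>>O=[S:3]=[O:2].[CH2:9]=[CH:7][CH:4]=[CH2:8]`

One class holds both reactions shown: taken from left to right as drawn, either one is a retro-hetero-Diels-Alder loss of sulfur dioxide from a sultine to a diene.

Same in both: the left-hand side is one molecule, a six-membered ring running S3, O2, C8, C4, C7, C9 and back to S3, with a second, unlabelled oxygen on S3 outside the ring. The right-hand side is two molecules: sulfur dioxide, made up of S3, O2 and that second oxygen, and an open-chain diene with the carbon chain C9, C7, C4, C8. The bond changes are also common to both reactions. C9-S3 and C8-O2 break, so sulfur and the four carbons stand in separate molecules on the right. C9-C7 and C4-C8 each rise to a double bond, O2-S3 rises to a double bond as well, and C7-C4 drops to a single bond.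

The one group that differs sits on C7: trimethylsiloxy, bound through its oxygen, in the trimethylsiloxy member, and a hydrogen atom in the hydrogen member. C7 is itself an atom whose bonds change, the carbon shared by C9-C7 and C7-C4, and it is the direct neighbour of C9, one end of the broken C9-S3. On the left-hand side the group is on a ring carbon; on the right-hand side it is on an inner carbon of the diene.

The level B3LYP-D3(BJ)/def2-SVP and the gas phase are common to the four reaction energies; for both members the reaction energy is taken between the separate, relaxed molecules of the two sides, right-hand side less left-hand side; reactants and products keep the structures optimised at B3LYP-D3(BJ)/def2-SVP, where their harmonic frequencies are computed as well; a difference of 1.0 kcal/mol or less is too close to call; above that, the lower reaction energy is the more negative or less positive one; in the free energies the temperature is 298.15 K and each molecule is an ideal gas at 1 atm; two product molecules have more free motion than the one reactant had, and only the free energy counts that gain of entropy.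

In electronic energy, 16.1 kcal/mol is computed as the reaction energy of the trimethylsiloxy member, 14.4 kcal/mol as that of the hydrogen member: a difference of 1.7 kcal/mol, and the hydrogen member lies lower.

The reaction energies in free energy are -0.9 kcal/mol (the trimethylsiloxy member) and -1.6 kcal/mol (the hydrogen member), 0.7 kcal/mol from each other: no lower member is named.

The difference, the hydrogen member's reaction energy less the trimethylsiloxy member's, is itself a reaction energy: that of a formal exchange, the hydrogen member's reaction run forwards and the trimethylsiloxy member's run backwards.

The trimethylsiloxy member's reaction energy shifts by -17.0 kcal/mol between electronic energy and free energy; the hydrogen member's shifts by -16.0 kcal/mol; the difference reads -1.7 kcal/mol in electronic energy and -0.7 kcal/mol in free energy and so changes by 1.0 kcal/mol.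

From 221 reactions of this class 240 pairs were formed and counted: 0.4 kcal/mol is the median size of a difference's change, 16.3 kcal/mol that of a reaction energy's shift; in eight pairs out of ten the change is 0.7 kcal/mol or less; for the 132 pairs that can be ranked in electronic energy, the ranking in free energy is the same in 121, reversed in none and too close to call in 11; this pair is part of that count.

For a pair of the class that was not counted, carry the difference in electronic energy over unchanged; eight times out of ten the difference in free energy lies within 0.7 kcal/mol of that; of the 132 ranked pairs the ranking survives in 121; single reaction energies are shifted at least twice as much, 16.3 kcal/mol against 0.4 kcal/mol in the median; agreement between the two settings is counted; the accuracy of the harmonic treatment is a separate matter.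

The rule, applied to this pair, misses by 1.0 kcal/mol, outside the 0.7 kcal/mol allowed; the ranking that can be given in electronic energy, with the hydrogen member lower, is too close to call in free energy.

How often such an estimate holds was counted on some computed cases of the class; for further cases it may hold less often.

The def2-SVP basis is too small for the bonds of oxidised sulfur. With the geometries unchanged, a better level, ωB97M-V/def2-TZVP, gives electronic reaction energies of +9.1 kcal/mol for the trimethylsiloxy member and +8.8 kcal/mol for the hydrogen member. By those values the two reaction energies are too close to rank.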